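Which bonds have to be made and which broken, and between which labelled atoms? You can read that from the drawing: `COC(=O)[C@:5]12[C@@H](C(F)(F)F)[C@H](C)[C@H:8]([CH:6]=[CH:4]1)[O:9][C:2]2=O>>COC(=O)[C:5]1=[CH:4][CH:6]=[CH:8][C@@H](C)[C@@H]1C(F)(F)F.O=[C:2]=[O:9]`. The step drawn here, read from left to right, is a retro-Diels-Alder loss of carbon dioxide from the bicyclic adduct of a 2-pyrone and an alkene. Two bonds break, C5-C2 and C8-O9, and you will find no bond joining two atoms that were apart in the reactant. What is the reactant, then? Take C5 and C8 as its two bridgeheads. Three bridges of two atoms each connect them: C4 and C6, joined by a double bond; C2 and O9, the lactone link, with a carbonyl oxygen on C2; and a pair of saturated carbons, one bearing a trifluoromethyl group and standing on C5, the other bearing a methyl group and standing on C8. What sits at the reacting atoms? C5 carries a methyl ester group, while C4, C6 and C8 each carry one hydrogen. And what do you have on the product side? Two separate molecules. One is carbon dioxide, made of C2, O9 and the carbonyl oxygen. The other is a six-membered ring of carbons. Which bonds are new in character there? C5-C4 rises to a double bond, and C6-C8 rises to a double bond. Between them, C4-C6 drops to a single bond. In the carbon dioxide, O9-C2 rises to a double bond. Electronic energies in the gas phase are used throughout; the geometries come from B3LYP-D3(BJ)/def2-SVP and stay the same at both levels; a reaction energy is the difference between the separate, relaxed molecules of the two sides. From B3LYP/def2-SVP to B3LYP-D3(BJ)/def2-SVP this step's reaction energy goes from -19.1 kcal/mol to -12.0 kcal/mol, a shift of +7.1 kcal/mol. In this class, with 384 steps counted, the median shift is +6.2 kcal/mol and eight of ten fall between +5.5 kcal/mol and +7.2 kcal/mol; among those counted, this step lies inside that span. With a further step of this class in hand, its reaction energy at B3LYP/def2-SVP plus 6.2 kcal/mol stands for the one at B3LYP-D3(BJ)/def2-SVP, give or take 1.0 kcal/mol, that span's farthest reach from its median; that margin is on the change of level alone. For this step the rule yields -19.1 kcal/mol plus 6.2 kcal/mol, that is -12.9 kcal/mol; the value computed at B3LYP-D3(BJ)/def2-SVP is -12.0 kcal/mol, 0.9 kcal/mol away, inside the margin.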